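`CC(=O)[CH:4]=[N+:3]=[N-:9].O=S(=O)(c1ccc(Cl)cc1)[C:7]#[N:2]`

How much does one acetyl group on C4 change the step in which a ring of five atoms closes?

The acetyl member is drawn as `CC(=O)[CH:4]=[N+:3]=[N-:9].O=S(=O)(c1ccc(Cl)cc1)[C:7]#[N:2]>>CC(=O)[C@@H:4]1[N:3]=[N:9][N:2]=[C:7]1S(=O)(=O)c1ccc(Cl)cc1`, and the hydrogen member as `[CH2:4]=[N+:3]=[N-:9].O=S(=O)(c1ccc(Cl)cc1)[C:7]#[N:2]>>O=S(=O)(c1ccc(Cl)cc1)[C:7]1=[N:2][N:9]=[N:3][CH2:4]1`. The partner is the same in both: C7 carries the sulfonyl group and is triple-bonded to N2. On the other molecule, N3 stands between C4 and N9. Two bonds form, C4-C7 and N9-N2, and these close the ring through C4, N3, N9, N2 and C7. C4-N3 drops to a single bond, and C7-N2 drops to a double bond.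

Where does the change sit? The only difference is the group on C4, and C4 is itself an atom of a forming bond, C4-C7. N9-N2 lies at the other end of the diazo unit. That leaves three open questions. What happens to the barrier? What happens at the bond on the changed carbon? What happens at the bond on the far side of the ring?

The barrier comes first. The level is ωB97M-V/def2-TZVP//B3LYP-D3(BJ)/def2-SVP in the gas phase and the energies are given in electronic energy, unless something else is named; a barrier is counted from the separated molecules. In the calculation, going from the hydrogen member to the acetyl member raises the barrier in electronic energy above the separated molecules at ωB97M-V/def2-TZVP//B3LYP-D3(BJ)/def2-SVP in the gas phase by 7.1 kcal/mol, from 6.2 kcal/mol to 13.3 kcal/mol.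

Now the transition states. In both members the reacting atoms form a ring of five atoms there. In the acetyl member the carbonyl group on C4 is s-cis, its oxygen on the same side of its bond to C4 as the double bond C4-N3. From here on, the bonds are followed by their order: bond orders are Wiberg bond orders in the IAO basis, at B3LYP-D3(BJ)/def2-SVP.

How far has the bond on the changed carbon come? For this bond, the share of its change in bond order that C4-C7 has made at the transition state of the hydrogen member, 41%, is smaller than that at the transition state of the acetyl member, 48%.

And the bond on the far side of the ring? Computed for one member, N9-N2 has made 17% of its change in bond order at the transition state of the hydrogen member. For the other, N9-N2 has made 22% of its change in bond order at the transition state of the acetyl member.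

Which of the two new bonds stands further along in each member? Here at the transition state of the hydrogen member, N9-N2 is less advanced than C4-C7. Likewise, at the transition state of the acetyl member, N9-N2 is less advanced than C4-C7.

How far has the step as a whole come at this point? The mean share of their change in bond order that the two forming bonds have made at the transition state of the acetyl member, 35%, is larger than that at the transition state of the hydrogen member, 29%, and the transition state is early in both members.

How evenly do the two bonds form? On this measure, the synchronicity at the transition state of the hydrogen member, 0.59, and that at the transition state of the acetyl member, 0.63, are about the same.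

Where does the step end? For the two ring products, the reaction energy in electronic energy between the separate, relaxed molecules of the two sides at ωB97M-V/def2-TZVP//B3LYP-D3(BJ)/def2-SVP in the gas phase for the hydrogen member, -24.5 kcal/mol, is lower than that for the acetyl member, -13.0 kcal/mol.

How far does the difference in barrier hang on the method? With the method of the geometries, the barrier in electronic energy above the separated molecules at B3LYP-D3(BJ)/def2-SVP in the gas phase for the acetyl member, 5.7 kcal/mol, is higher than that for the hydrogen member, 0.6 kcal/mol.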